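Which bonds change when this tetrazole gives up dinitrogen, and what stands on each side of the step?

A good place to begin is the drawing, because the groups at the reacting atoms can be read straight off it: `N#Cc1ccc(-[n:4]2[n:2][n:7][c:6](C(F)(F)F)[n:9]2)cc1>>N#Cc1ccc([N-:4][N+:9]#[C:6]C(F)(F)F)cc1.[N:2]#[N:7]`. As drawn, from left to right, this step is a loss of dinitrogen from a 2-substituted tetrazole to a nitrile imine.

Let us take the left side slowly. It holds one molecule, `N#Cc1ccc(-[n:4]2[n:2][n:7][c:6](C(F)(F)F)[n:9]2)cc1`. Its ring has five atoms, four nitrogens and one carbon. Going round it, N4 is joined to N2, N2 to N7, N7 to C6, C6 to N9, and N9 back to N4. N4 carries a benzene ring with a cyano group para to the point of attachment. C6 carries a trifluoromethyl group. N2, N7 and N9 carry no substituent, and each is bonded to ring atoms alone.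

The right side holds two molecules. One is `N#Cc1ccc([N-:4][N+:9]#[C:6]C(F)(F)F)cc1`, the nitrile imine, an open chain of N4, N9 and C6 with the cyanophenyl group at the N4 end and the trifluoromethyl group at the C6 end. In it N4 has a formal negative charge, N9 has a formal positive charge, and C6-N9 is drawn as a triple bond. The other is `[N:2]#[N:7]`, dinitrogen, in which N2-N7 is drawn as a triple bond.

Now compare the two sides atom by atom. No pair of atoms is bonded on the right that is unbonded on the left, so no new connection forms. Two bonds break: C6-N7 and N4-N2. Those two breaks cut the ring in two places, and N2 and N7 are the atoms between the cuts.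

By reaction energy is meant the difference between the separate, relaxed molecules of the two sides; the energies are electronic, in the gas phase; both levels are run on one set of geometries, from B3LYP-D3(BJ)/def2-SVP. For this step the calculation gives a reaction energy of 16.6 kcal/mol at B3LYP/def2-SVP and of 20.1 kcal/mol at B3LYP-D3(BJ)/def2-SVP: a shift of +3.5 kcal/mol. For this class (274 counted steps), shifts run from +2.9 kcal/mol to +4.3 kcal/mol in eight cases of ten, with a median of +3.6 kcal/mol; this step, one of those counted, lies inside that span. For a further step in this class, add 3.6 kcal/mol to its reaction energy at B3LYP/def2-SVP to estimate the one at B3LYP-D3(BJ)/def2-SVP, give or take 0.7 kcal/mol, that span's farthest reach from its median; it is the shift's spread that the margin measures: how near either level comes to the true value is another matter. Worked on this step, 16.6 kcal/mol plus 3.6 kcal/mol makes 20.2 kcal/mol, where B3LYP-D3(BJ)/def2-SVP gives 20.1 kcal/mol; the difference, 0.1 kcal/mol, is inside the margin.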